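Which groups sit on or next to the reacting atoms? The step as drawn is `C/[CH:6]=[CH:5]/[CH:9]=[CH:7]/C.C1CC1[C:8](C1CC1)=[S:1]>>C[C@H:6]1[CH:5]=[CH:9][C@@H:7](C)[S:1][C:8]1(C1CC1)C1CC1`.

The step drawn here, read from left to right, is a hetero-Diels-Alder reaction of a diene with a thiocarbonyl compound.

What does each molecule bring? The diene `C/[CH:6]=[CH:5]/[CH:9]=[CH:7]/C` is a chain of four carbons, C6, C5, C9 and C7, with double bonds at C6-C5 and C9-C7, both drawn trans, and a single bond at C5-C9. Its ends, C6 and C7, each carry one methyl group and one hydrogen, while C5 and C9 each carry one hydrogen. The thiocarbonyl compound `[S:1]=[C:8](C1CC1)C1CC1` has C8 double-bonded to S1, and C8 carries two cyclopropyl groups.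

Which bonds change? C6-C8 forms and C7-S1 forms, two new bonds. C6-C5 drops to a single bond, C9-C7 drops to a single bond, and C8-S1 drops to a single bond. C5-C9 rises to a double bond.

What is new in the product? `C[C@@H:7]1[CH:9]=[CH:5][C@H:6](C)[C:8](C2CC2)(C2CC2)[S:1]1` contains a six-membered ring of five carbons and one sulfur. S1 now bears C7 and C8, and C8 bears S1, C6 and its two cyclopropyl groups. C6 and C7 are now stereocentres, each with a defined configuration as drawn.

The two barriers told here count from the separated molecules; in this class two molecules meet at the saddle point; all at B3LYP-D3(BJ)/def2-SVP in the gas phase, the geometries and harmonic frequencies too.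

Vibrations keep half a quantum each even at absolute zero: the zero-point energy; its change on the way to the saddle point goes into the barrier.

This step's barrier goes from 10.5 kcal/mol in electronic energy to 11.9 kcal/mol with zero-point energy: by +1.4 kcal/mol.

The corrections of 148 counted steps of the class have a median of +1.4 kcal/mol; four fifths lie from +0.9 kcal/mol to +1.8 kcal/mol; the step told here lies inside that range.

Adding 1.4 kcal/mol to the electronic barrier of each of these steps gave the one with zero-point energy to within 0.5 kcal/mol in at least four cases in five: the margin to keep.

Checked on this step itself: 11.9 kcal/mol from the rule, 11.9 kcal/mol from the calculation, a distance of 0.0 kcal/mol, inside the margin.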